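Student: What would somebody who sees only the two drawn sides of `[H]/N=[C:2](/C)[NH:1][C:4](C)(N(C)C)[CH3:8]>>C[C:2](=N)[CH3:8].[H]/[N:1]=[C:4](/C)N(C)C` say about its transition state, and how high does the barrier come out?

Tutor: The forecaster thought at once of a four-centre exchange. It pictured the methyl carbon C8 handed from C4 to C2 while the link between N1 and C2 is given up. The forecaster reasoned that a saturated carbon shifted within so small an array would be very costly. It argued that such a carbon would have to bond partly to two carbons at once, with poor overlap. Some relief was expected from the dimethylamino group on C4. The forecaster reasoned that this group could stabilise positive charge at C4 as the methyl group leaves. It pictured a methyl group with anionic character offered to C2, and it thought that the imine nitrogen on C2 could take up the electron density. Even so, the forecaster judged methyl a very poor migrating group, and it expected a very costly step for that reason. The forecaster also assumed that the two sides would lie close in energy. From this it inferred that the methyl carbon should sit roughly between its two carbon partners, with both partial bonds strongly stretched. The forecaster thought that the help at C4 would make the old bond to C8 substantially broken, and that the new bond to C2 should be slightly the tighter of the two.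

Now let us read the structures ourselves. The reactant is `[H]/N=[C:2](/C)[NH:1][C:4](C)(N(C)C)[CH3:8]`. In it N1 is bonded to both C2 and C4, and C4 carries the dimethylamino group, the methyl carbon C8 and a further methyl group. The products are `C[C:2](=N)[CH3:8]` and `[H]/[N:1]=[C:4](/C)N(C)C`. Setting the pictures side by side, C8-C2 forms, C4-C8 breaks and N1-C2 breaks, and C4-N1 rises to a double bond. The four reacting atoms C4, N1, C2 and C8 make up the ring of four atoms at the transition state.

The energies are electronic energies at B3LYP-D3/TZVP in the gas phase, each side as the set optimised it, each molecule on its own: the energies and the saddle point come from the RGD1 data set, which assigned the saddle point to this reaction with a trained classifier and reports no path followed from it at a DFT level. Ours are the bond orders (Wiberg, IAO basis) and the IAO charges, at B3LYP-D3(BJ)/def2-SVP on the set's geometries.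

Take the new carbon-carbon contact to begin with. The optimised saddle point has C8-C2 at 2.09 Å at the transition state. On that distance, the forecast of 2.10 Å for C8-C2 is 0.01 Å longer than the calculated value and counts as a hit. Next to it stands the old carbon-carbon bond, and the same geometry shows C4-C8 at 2.52 Å. The forecast of 2.20 Å for C4-C8 is 0.32 Å shorter than the calculated value. The third changing bond of the ring appears with N1-C2 at 1.52 Å.

Lengths alone do not tell how much bonding is present, so we turn to the bond orders. They come out as a bond order of 0.45 for C8-C2, a bond order of 0.14 for C4-C8 and a bond order of 0.85 for N1-C2. The bond that stays, between C4 and N1, has a bond order of 1.20 for C4-N1. Expressed as shares of each bond's change: C4-C8 stands at 85% of its change in bond order, and C8-C2 stands at 45% of its change in bond order. For the carbon-nitrogen bond, N1-C2 stands at 26% of its change in bond order. Over all three, the three forming and breaking bonds have made 52% of their change in bond order on average. As to where the saddle point stands between the two sides, the blind forecast that the transition state would be central holds: this is a central transition state.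

That leaves the energies. Between reactant and products the calculation finds a reaction energy of 8.3 kcal/mol. For the back reaction there is a 77.8 kcal/mol reverse barrier above the separate products. In the forward direction, which is what you asked about, the result is a barrier above the reactant that comes to 86.1 kcal/mol. Concerning this height, the blind forecast of 88.0 kcal/mol for the barrier lies 1.9 kcal/mol over the calculated value and counts as a hit.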